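At the transition state of the step below, which new ring bond is the shorter, and how large is the barrier? The reaction as drawn is `C1(=O)c2c(/C(=N/c3ccccc3)C=C1OC[C:6]#[CH:1])cccc2.O(c1ccc(cc1)[N:7]=[N+:5]=[N-:3])C>>c1cc(/N=C2/c3c(cccc3)C(=O)C(=C2)OC[c:6]2[n:7]([n:5][n:3][cH:1]2)-c2ccc(cc2)OC)ccc1`. This is a cycloaddition of an azide to a terminal alkyne that gives the 1,5-triazole. In the substrate, C1 and C6 are joined by a triple bond. C1 carries a hydrogen, and C6 carries a methylene group whose oxygen links it to a six-membered ring fused to a benzene ring. That six-membered ring also holds a ketone and an imine whose nitrogen bears a phenyl group. In the anisyl azide, N7 carries the methoxyphenyl ring, N5 is drawn with a positive formal charge and N3 with a negative one. Which azide nitrogen meets which alkyne carbon? The labels pair the terminal N3 with C1, and N7 with C6, so the new bonds are C1-N3 and C6-N7. N5 gains no bond to carbon; in the product it stands in the ring between N3 and N7. The product holds a new five-membered ring of three nitrogens and two carbons. On that ring, the methoxyphenyl group and the methylene group sit on neighbouring atoms, N7 and C6. OrbMol v2 (a neural network potential) supplied geometries and energies. The potential approximates ωB97M-V with def2-TZVPD. A small network trained on like steps at the potential's target DFT level corrected geometries and energies alike.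

Does the contrast between the hydrogen on C1 and the methylene group on C6 appear in the lengths of the forming bonds at the transition state? C1-N3 in the transition state, 2.11 Å, and C6-N7, 2.12 Å, are about the same. Beside these stand a C1-N3 distance of 1.36 Å at the product end of the path and a C6-N7 distance of 1.35 Å at the end of the path. GFN2-xTB yielded both the charges and the Wiberg bond orders. On that measure, how far have the new bonds formed, and what remains of the alkyne and azide multiple bonds? The forming bonds show a C1-N3 bond order of 0.30 at the transition state and a C6-N7 bond order of 0.24. The alkyne bond and the azide bond carry a C1-C6 bond order of 2.58 and an N5-N3 bond order of 2.06.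

How high, then, does this transition state lie? Barriers count from the complex of the two partners, as gas-phase electronic energy. The climb to the transition state appears in the calculation as an activation barrier of 26.0 kcal/mol. The step as a whole carries a -64.0 kcal/mol reaction energy from start to end of the path. The start is one located arrangement of the partners, in one conformer, which need not be the lowest.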